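`[Pd+:2]<-1([C@@H:5]([CH2:6]c2c3c(n(C)c2C(Nc2ccccc2)=O)ccs3)C(OC)=O)<-[P:3](C)(CC[P:4]1(C)C)C`

The organic partner is a two-carbon chain held on palladium at C5, which also carries a methyl ester; C6 carries a pyrrole fused to a thiophene, with a methyl on the ring nitrogen and a phenyl amide on the neighbouring carbon. The step, start to end, runs like this: `[Pd+:2]<-1([C@@H:5]([CH2:6]c2c3c(n(C)c2C(Nc2ccccc2)=O)ccs3)C(OC)=O)<-[P:3](C)(CC[P:4]1(C)C)C>>[PdH+:2]<-1<-2(<-[P:4](C)(CC[P:3]1(C)C)C)<-[CH:5](C(=O)OC)=[CH:6]2c1c(C(Nc2ccccc2)=O)n(c2c1scc2)C`. The drawing shows a beta-hydride elimination at cationic palladium. By the drawing, Pd2-H6 forms, and C6-H6 breaks; C6 joins Pd2 as part of the bound alkene. The source of structures and energies is OrbMol v2, a neural network potential. In the starting complex Pd2 holds bis(dimethylphosphino)ethane, and the system is a singly charged cation, treated without a counterion. Its two phosphorus atoms, P3 and P4, each carry two methyls and form a five-membered ring with Pd2 through a two-carbon bridge. At the start H6 and C6 are held by Pd2 in an agostic contact, which the drawing leaves out. The ester and the amide come through the step intact.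

The forecaster, who had seen a note on the starting form, the drawing and the kind of step and no number, reasoned that the start was already primed: the C6-H6 bond filled the vacant site of the cation and stood stretched, leaving H6 only a slide onto the metal while C5-C6 tightened toward a double bond, and the barrier ought to be small. The compact, electron-rich, rigid diphosphine seemed to support the metal without strain and to help it accept the hydride. The ester on C5 looked like a brake, strengthening the bond from Pd2 to C5 and making the alkene a poor donor to the cation, which pushed the end uphill and the barrier up a little. The electron-rich fused rings on C6 seemed to offset part of that, by stabilising positive charge at C6 as the hydrogen left and by conjugating with the new double bond. The forecaster settled on a mildly uphill step with a somewhat late saddle point, the bond from palladium to hydrogen almost formed and C6-H6 well stretched.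

Now the calculation. OrbMol v2 aims to copy ωB97M-V/def2-TZVPD; a small network taught at this level on similar steps corrected the electronic energies. Electronic energies hold no zero-point energy, and a hydrogen moves in this step. Counting starts at the starting form, with gas-phase electronic energy, where nothing else is named. The computation finds a barrier that comes to 4.9 kcal/mol in electronic energy. One starting conformer underlies the barrier. The guess for the barrier in electronic energy, 6.0 kcal/mol, was 1.1 kcal/mol too high. The end lies 2.0 kcal/mol above the start in electronic energy, and the guess for the end minus the start in electronic energy, 4.0 kcal/mol, ended up 2.0 kcal/mol too high. In one direction, forward or back, the barrier is near the error of the method. The thermal terms come from the potential without the correction. On that footing the step carries a free energy barrier of 3.5 kcal/mol at 298 K and one atmosphere (low modes after Grimme), and in free energy at 298 K, end minus start is 1.6 kcal/mol.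

Now the atoms themselves, read along the path. C6-H6 is 1.20 Å at the outset and 1.73 Å at the top, and the guess for C6-H6 at the transition state, 1.48 Å, lay 0.25 Å too short. Pd2-H6 goes from 1.60 Å at the top to 1.58 Å at the finish, and the forecast of 1.62 Å for Pd2-H6 at the transition state came out 0.02 Å too long. The hold of the metal on the chain comes next. At the outset Pd2-C6 is 2.35 Å, at the top 2.31 Å. Pd2-C5 goes from 2.04 Å through 2.14 Å at the top to 2.26 Å. C5-C6 stands at 1.41 Å at the top, against 1.49 Å at the outset and 1.37 Å at the finish. The phosphorus atoms follow. At the outset Pd2-P4 is 2.34 Å, at the top 2.27 Å, at the finish 2.23 Å. At the top Pd2-P3 reads 2.32 Å; it is 2.25 Å at the outset and 2.36 Å at the finish. At the top the angle P4-Pd2-H6 is 93°, at the finish 79°. At the end the two groups on the bound alkene stand on opposite sides of the double bond. At the start C5 stands across Pd2 from P4, at the end the former H6 from P3, and no rearranged form was computed. The earlier and later steps of the cycle were not computed.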